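`C[C:9](C)=[S+:8][O-:5].C[C:3]#[C:7]C(F)(F)F`

Start with what the drawing shows, and trust nothing else yet. Both reactions begin from `C[C:9](C)=[S+:8][O-:5]`, in which C9 carries two methyl groups and is bonded to S8, and S8 to O5. The second partner has a triple bond between C3 and C7. C3 carries a methyl group, and C7 carries the group that varies: trifluoromethyl in one member, 3-cyanophenyl in the other. The new bonds are C9-C3 and O5-C7, so a ring of five atoms closes. The varied group thus stands directly on an atom that gains a bond.

What should that change do? The forecaster reasoned that the trifluoromethyl group would pull density out of the triple bond and would help the forming O5-C7 bond. The forecaster expected the 3-cyanophenyl group to pull as well, but it thought that the ring would also give density back to the triple bond. The forecaster reasoned that the two barriers should not lie far apart. It expected the trifluoromethyl member to have the lower barrier by a gap estimated in advance.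

Energies are given in electronic energy at ωB97M-V/def2-TZVP//B3LYP-D3(BJ)/def2-SVP in the gas phase, unless something else is named, and a barrier is counted from the complex of the two partners. On the order of the two members, the blind forecast that the trifluoromethyl member would have the lower barrier holds: the barrier in electronic energy above the complex of the two partners at ωB97M-V/def2-TZVP//B3LYP-D3(BJ)/def2-SVP in the gas phase for the 3-cyanophenyl member, 32.6 kcal/mol, is higher than that for the trifluoromethyl member, 27.7 kcal/mol. The blind forecast of 2.5 kcal/mol for the gap by which the trifluoromethyl member would lie below the other, both barriers taken in electronic energy above the complex of the two partners at ωB97M-V/def2-TZVP//B3LYP-D3(BJ)/def2-SVP in the gas phase, came out 2.4 kcal/mol too small. What is the distance from one member to the other? In the calculation, the barrier in electronic energy above the complex of the two partners at ωB97M-V/def2-TZVP//B3LYP-D3(BJ)/def2-SVP in the gas phase of the 3-cyanophenyl member lies 4.9 kcal/mol above that of the trifluoromethyl member.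

A claim about the transition states needs its terms defined, and for the bonds and atoms below, by bond order is meant the Wiberg bond order in the IAO basis, by charge the IAO charge, at B3LYP-D3(BJ)/def2-SVP. The varied group stands on C7. The bond to ask about next is O5-C7. The share of its change in bond order that O5-C7 has made at the transition state of the trifluoromethyl member, 31%, is larger than that at the transition state of the 3-cyanophenyl member, 23%. What of the other new bond? The share of its change in bond order that C9-C3 has made at the transition state of the trifluoromethyl member, 30%, is smaller than that at the transition state of the 3-cyanophenyl member, 39%. Within the 3-cyanophenyl member, at the transition state of the 3-cyanophenyl member, O5-C7 is less advanced than C9-C3. Where on the path does each saddle point lie? The transition state is early in both members.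

Where does the step end? The reaction energy in electronic energy between the minima at the two ends of the path at ωB97M-V/def2-TZVP//B3LYP-D3(BJ)/def2-SVP in the gas phase for the 3-cyanophenyl member, -38.5 kcal/mol, is higher than that for the trifluoromethyl member, -42.8 kcal/mol. A sceptic also wants a second look at the barriers, from the level used for the geometries. There the trifluoromethyl member has a barrier of 20.7 kcal/mol in electronic energy above the complex of the two partners at B3LYP-D3(BJ)/def2-SVP in the gas phase for the trifluoromethyl member. The other member comes to a barrier of 26.0 kcal/mol in electronic energy above the complex of the two partners at B3LYP-D3(BJ)/def2-SVP in the gas phase for the 3-cyanophenyl member.

That leaves the atoms themselves. What sits on the carbon bearing the varied group? The charge on C7 at the transition state of the 3-cyanophenyl member, 0.01 e, is more positive than that at the transition state of the trifluoromethyl member, -0.04 e. At the two carbons of the other new bond, the two members are about the same in the charge on C9 and the charge on C3, all at the transition state. And what sits on the oxygen? The charge on O5 at the transition state of the 3-cyanophenyl member, -0.72 e, is more negative than that at the transition state of the trifluoromethyl member, -0.67 e.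

Does the charge on O5 at the transition state go along with the barrier in this pair?

In this pair the lower barrier in electronic energy above the complex of the two partners at ωB97M-V/def2-TZVP//B3LYP-D3(BJ)/def2-SVP in the gas phase goes with the less negative charge on O5 at the transition state.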